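`c1ccc(/[CH:6]=[CH:9]/[CH2:1][SiH3:3])cc1>>c1ccc([C@H:6]([SiH3:3])[CH:9]=[CH2:1])cc1`

`CO/[CH:6]=[CH:9]/[CH2:1][SiH3:3]>>CO[C@H:6]([CH:9]=[CH2:1])[SiH3:3]`

The pair shown is made of two reactions of a single class: each time, from left to right as drawn, a 1,3-silyl shift of an allylsilane.

The single change between the two structures is the group on C6: a phenyl ring in the phenyl member, a methoxy group in the methoxy member. In the phenyl member a ring carbon is bonded to C6; in the methoxy member the oxygen of the methoxy group is. The left-hand side of each reaction is an open chain of three carbons, C6, C9 and C1, with a double bond between C6 and C9 and the silyl group, Si3, on the methylene carbon C1. The right-hand side is an isomer of that molecule, with C1 as the end carbon of a vinyl group and Si3 on C6. The bond changes are the same in both members. Si3-C6 is a new bond on the right-hand side, and Si3-C1 is lost. C1-C9 rises to a double bond, and C9-C6 drops to a single bond. The changed group stands on C6, an atom whose bonds change, on both sides. On the left-hand side it is on the alkene carbon at the other end of the chain from Si3, with C9 and C1 between them. On the right-hand side it shares C6 with Si3.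

Both reaction energies are defined alike: the difference between the reactant and the product, each at its lowest located minimum, with the left-hand side subtracted; only the kind of energy changes; level and medium stay B3LYP-D3(BJ)/def2-SVP and the gas phase; two reaction energies within 1.0 kcal/mol of each other are too close to call; otherwise the more negative one is named as the lower; reactants and products keep the structures optimised at B3LYP-D3(BJ)/def2-SVP, where their harmonic frequencies are computed as well; a molecule's zero-point-corrected energy takes in, beside the electronic energy, the energy that its harmonic vibrations keep at absolute zero.

The phenyl member has a reaction energy of 6.2 kcal/mol in electronic energy, the methoxy member one of 8.7 kcal/mol: a difference of 2.5 kcal/mol, and the phenyl member lies lower.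

In the zero-point-corrected energy the reaction energy of the phenyl member is 6.2 kcal/mol and that of the methoxy member 8.2 kcal/mol; the two differ by 2.0 kcal/mol, with the phenyl member the lower.

Run the methoxy member's reaction forwards and the phenyl member's backwards, on paper: the energy of that exchange is the methoxy member's reaction energy less the phenyl member's.

On going from electronic energy to the zero-point-corrected energy the reaction energy of the phenyl member shifts by 0.0 kcal/mol, the one of the methoxy member by -0.5 kcal/mol: the difference goes from +2.5 kcal/mol to +2.0 kcal/mol, a change of 0.5 kcal/mol.

For 253 counted pairs from 195 reactions of the class, a pair's difference changes by a median of 0.2 kcal/mol, against 0.2 kcal/mol for a reaction energy alone, both as sizes; in eight pairs out of ten the change is 0.3 kcal/mol or less; for the 141 pairs that can be ranked in electronic energy, the ranking in the zero-point-corrected energy is the same in 127, reversed in none and too close to call in 14; this pair was itself counted for the class.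

If a pair is a new one of this class, the difference in the zero-point-corrected energy can be put equal to the one in electronic energy, a rule that is off by 0.3 kcal/mol or less eight times out of ten; in 127 of the 141 ranked pairs the lower member stays the same; here the difference is no steadier than a single reaction energy, whose median shift is 0.2 kcal/mol against 0.2 kcal/mol; what is measured is the change of the kind of energy, not the error of the harmonic treatment.

The rule, applied to this pair, misses by 0.5 kcal/mol, outside the 0.3 kcal/mol allowed; and the phenyl member keeps the lower reaction energy from electronic energy to the zero-point-corrected energy.

How often such an estimate holds was counted on some computed cases of the class; for further cases it may hold less often.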